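Which bonds have to be made and broken in `CC(=O)N(C)[C@H]1C[C@H:4]2[N:7]=[N:1][C@:2]1(C)[N:8]=[N:6]2>>CC(=O)N(C)[C@H]1C[CH:4]=[N:7][N:1]=[C:2]1C.[N:6]#[N:8]`?

The step drawn here, read from left to right, is a retro-Diels-Alder loss of dinitrogen from the bicyclic adduct of an azine and an alkene.

Two bonds break, C2-N8 and N6-C4. No new bond joins two atoms that were unbonded in the adduct. C2-N1 rises to a double bond, C4-N7 rises to a double bond, and N7-N1 drops to a single bond. N8-N6, a double bond in the adduct, is the triple bond of dinitrogen on the product side.

What is the molecule on the left? It is a bicyclic skeleton with two bridgehead carbons, C2 and C4, joined by three bridges of two atoms each: N7 and N1 in one, N8 and N6 in another, and two carbons in the remaining one.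

What stands at the reacting carbons? C2 carries a methyl group and C4 a hydrogen. In the carbon bridge, the neighbour of C2 bears an amide nitrogen with a methyl group and an acetyl group, and the neighbour of C4 is a methylene.

What stands on the right? One product is dinitrogen, made of N6 and N8. The other is a single ring of six atoms, four carbons and two nitrogens, and the two nitrogens are neighbours in that ring.

The comparison is of electronic energies in the gas phase; the geometries come from B3LYP-D3(BJ)/def2-SVP and stay the same at both levels; by reaction energy is meant the difference between the separate, relaxed molecules of the two sides.

This step's reaction energy reads -37.3 kcal/mol at M06-2X/def2-TZVP and -35.5 kcal/mol at ωB97M-V/def2-TZVP, a shift of +1.8 kcal/mol.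

Over 538 counted steps of this class, the shift has a median of +2.1 kcal/mol, eight of ten from +1.8 kcal/mol to +2.5 kcal/mol; this step is among those counted and lies at the lower end of that span.

With a further step of this class in hand, the estimate of the reaction energy at ωB97M-V/def2-TZVP is the value at M06-2X/def2-TZVP plus 2.1 kcal/mol, with a margin of 0.4 kcal/mol, that span's farthest reach from its median; such a margin covers the move from one level to the other and says nothing of the error left at the second.

This step by the rule: -37.3 kcal/mol plus 2.1 kcal/mol comes to -35.2 kcal/mol, against -35.5 kcal/mol at ωB97M-V/def2-TZVP; 0.3 kcal/mol apart, inside the margin.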